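Exam question: which numbers can be quoted as the barrier of the step `c1c2c(cc([CH:10]=[O:8])c(Sc3ccc(cc3)Cl)n2)cc(c1)C.C1[C:7](=[CH:1]COC1)[N:3]1[C@H]([C:11]([OH:6])=O)CCC1>>O=[C:11]([C@@H]1CCC/[N+:3]1=[C:7]1/[C@@H:1]([C@@H:10](c2c(nc3c(c2)cc(C)cc3)Sc2ccc(Cl)cc2)[OH:8])COCC1)[O-:6]`?

Two bonds have to form, C10-C1 and O8-H6, and one has to break, H6-O6. In the reactants C10 is the aldehyde carbon of the substrate. C1 is doubly bonded to C7 in the six-membered ring of the pyranone proline enamine, C7 carries N3 of the proline ring, and H6 is bonded to O6 of the carboxylic acid group. C7-C1 drops to a single bond, N3-C7 becomes double and C10-O8 becomes single. In the product N3 bears a positive charge and O6 a negative one.

As drawn, the step is an addition of a proline enamine to an aldehyde.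

How high is the barrier of this one saddle point? Does its number change with the kind of energy? Does it change with the zero of the count?

Throughout, the zero is the separated molecules, with gas-phase electronic energy, if nothing else is said. A neural network potential named OrbMol v2 produced the geometries and energies. The calculation gives the step an 8.5 kcal/mol barrier, in electronic energy, above the separated molecules. The path started from one initial conformer.

Now the kind of energy. The treatment of low modes after Grimme places the entropy of each vibration between that of a harmonic oscillator and that of a free rotor, closer to the rotor the softer the vibration, while zero-point energy and enthalpy stay harmonic. Free energy (low modes after Grimme, 298 K, 1 atm) in place of electronic energy lifts the barrier measured from the isolated molecules by 16.6 kcal/mol. The step then has a 25.1 kcal/mol barrier, in free energy, above the separate molecules.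

Now the zero of the count. Two partners can be counted from the separated molecules or from the pair that they form. Counting from the complex of the two partners instead of the separate molecules puts 11.1 kcal/mol on the electronic barrier. In the calculation the step has a 19.6 kcal/mol barrier, in electronic energy, above the complex of the two partners. Beside it stands a 21.1 kcal/mol barrier, in free energy, above the two partners' complex.

Where does the step lead? It has a 1.8 kcal/mol reaction energy, in electronic energy, between the minima at either end (from the complex, not from the separated molecules). The potential imitates ωB97M-V/def2-TZVPD. A fit to DFT on steps of this kind lowered the energy of the saddle point by three tenths of a kcal/mol. Zero-point energy is not part of the electronic energies, and a hydrogen moves in this step.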